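Let us put on the board what the forecaster could see, and what not. It saw the two drawn molecules, the list of bonds that change, and the question; it saw no energy and no geometry. To have names, partner A is `[CH:8]#[N+:1][CH2-:6]`, which bears N1, C6 and C8, and partner B is `[CH2:5]=[C:9](C)C(=O)N(C)C`, which bears C5 and C9. The labelled reaction is `[CH:8]#[N+:1][CH2-:6].CN(C)C(=O)[C:9](C)=[CH2:5]>>CN(C)C(=O)[C@@:9]1(C)[CH2:6][N:1]=[CH:8][CH2:5]1`. In the drawing, partner A is a chain of three heavy atoms, with N1 in the middle carrying the formal positive charge and the methylene C6 carrying the formal negative one. In partner B, C9 bears a methyl group and the dimethylamide group, while C5 is a bare methylene end. The new bonds are C8-C5 and C6-C9, and the product drawn is a five-membered ring.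

Now the reasoning from the structures alone. The forecaster reasoned that partner A is a very reactive species, so that the intrinsic electronic cost should be small. It thought that the free-energy cost would come from joining two molecules into one, and that the approach to the fully substituted carbon would add to it. The forecaster judged the tertiary amide to be a weak helper, so it expected no extra stabilisation from that side. On the lengths, the forecaster expected the bond to the open methylene end to be the tighter of the two at the saddle point, and it expected the bond to the substituted carbon to stay clearly longer. The forecaster also reasoned that the reaction should release a great deal of energy, so that the transition state should sit early on the path.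

We turn to the computed saddle point, which has the amide carbonyl group s-trans to the reacting double bond of partner B, and a single imaginary frequency of 375i cm-1. We begin with its geometry, at the methylene end of partner B, where the optimised structure has C8-C5 at 2.37 Å at the transition state. For this distance, the forecast of 2.20 Å for C8-C5 came out 0.17 Å too short. At the other end of the alkene we find C6-C9 at 2.53 Å. The forecast of 2.60 Å for C6-C9 came out 0.07 Å too long, which counts as a hit.

How far have the bonds come at this point? A word on terms before we answer: by bond order is meant the Wiberg bond order in the IAO basis, by charge the IAO charge, at B3LYP-D3(BJ)/def2-SVP. Bond by bond, C8-C5 has made 27% of its change in bond order at the transition state, and C6-C9 has made 22% of its change in bond order. Over the pair, on average the two forming bonds stand at 24% of their change in bond order. As to where the saddle point lies, the blind forecast that the transition state would be early holds: the saddle point is early.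

What remains on the board is the height of the climb. For the energies we need a convention: the level is ωB97M-V/def2-TZVP//B3LYP-D3(BJ)/def2-SVP in the gas phase and the energies are given in free energy (harmonic, 1 atm), unless something else is named; a barrier is counted from the separated molecules. We can look at the electronic part in its pieces, partner by partner: the 10.3 kcal/mol of electronic energy to distort partner A, the 6.5 kcal/mol of electronic energy to distort partner B and the electronic interaction energy of -13.2 kcal/mol between them add up to the barrier of 3.6 kcal/mol in electronic energy above the separated molecules at B3LYP-D3(BJ)/def2-SVP in the gas phase. The overall change from the two partners to the ring comes out as a reaction energy of -55.0 kcal/mol in free energy (harmonic, 1 atm) between the separate, relaxed molecules of the two sides at ωB97M-V/def2-TZVP//B3LYP-D3(BJ)/def2-SVP in the gas phase. For the climb itself the calculation gives a 20.3 kcal/mol barrier in free energy (harmonic, 1 atm) above the separated molecules at ωB97M-V/def2-TZVP//B3LYP-D3(BJ)/def2-SVP in the gas phase. Against that number, the blind forecast of 19.0 kcal/mol for the barrier in free energy (harmonic, 1 atm) above the separated molecules at ωB97M-V/def2-TZVP//B3LYP-D3(BJ)/def2-SVP in the gas phase came out 1.3 kcal/mol too low, which counts as a hit.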